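`COCC[C@:2]1([Cl:6])[N:3]=[N:8]1`

The bonds to name today are C2-N3 and C2-N8, in this drawing: `COCC[C@:2]1([Cl:6])[N:3]=[N:8]1>>COCC[C:2][Cl:6].[N:3]#[N:8]`. Both break, and you will find no new bond between atoms that started apart. The step drawn here, read from left to right, is a loss of dinitrogen from a diazirine to a carbene.

Now read the left side with me. The reactant carries a three-membered ring. Its ring atoms are C2, N3 and N8. What else sits on C2? The chlorine Cl6 and a chain of two carbons that ends in a methoxy group. Count the bonds at C2 as drawn: four on the left, two on the right. And between the two nitrogens? N3-N8 is drawn double on the left and triple on the right, and that pair leaves as `N#N`. What stays behind is `COCC[C:2][Cl:6]`, with the chlorine and the chain still on C2.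

So far you have used only the drawing. Three questions remain open. How high is the saddle point between the two ends? Does that height stay put when the method changes and the structures do not? And where does the step end?

Take the height. Fix the terms now: unless something else is named, an energy here is an electronic energy at ωB97M-V/def2-TZVP on geometries from B3LYP-D3(BJ)/def2-SVP in the gas phase, and a barrier is counted from the reactant at its lowest located minimum. For this saddle point the calculation gives a 35.7 kcal/mol barrier in electronic energy above the reactant at its lowest located minimum at ωB97M-V/def2-TZVP//B3LYP-D3(BJ)/def2-SVP in the gas phase.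

Is that the one and only number? Hold the structures still and swap the method, and you can set the values next to one another. Keeping the structures of the saddle point and of the minima on both sides as B3LYP-D3(BJ)/def2-SVP gave them, the barrier in electronic energy above the reactant at its lowest located minimum in the gas phase is 34.1 kcal/mol at B3LYP-D3(BJ)/def2-SVP, 32.7 kcal/mol at B3LYP-D3(BJ)/6-31G(d), 36.5 kcal/mol at PBE0-D3(BJ)/def2-TZVP, 37.0 kcal/mol at ωB97X-D/def2-TZVP and 35.7 kcal/mol at ωB97M-V/def2-TZVP.

How far does each one move from the level that supplied the structures? Take them one at a time. Going from B3LYP-D3(BJ)/def2-SVP to B3LYP-D3(BJ)/6-31G(d)//B3LYP-D3(BJ)/def2-SVP, in electronic energy in the gas phase, lowers the barrier, counted from the reactant at its lowest located minimum, by 1.4 kcal/mol. Next, going from B3LYP-D3(BJ)/def2-SVP to PBE0-D3(BJ)/def2-TZVP//B3LYP-D3(BJ)/def2-SVP, in electronic energy in the gas phase, raises the barrier, counted from the reactant at its lowest located minimum, by 2.4 kcal/mol. And finally, going from B3LYP-D3(BJ)/def2-SVP to ωB97X-D/def2-TZVP//B3LYP-D3(BJ)/def2-SVP, in electronic energy in the gas phase, raises the barrier, counted from the reactant at its lowest located minimum, by 2.9 kcal/mol.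

Where does the step lead? It has a reaction energy of 12.4 kcal/mol in electronic energy between the minima at the two ends of the path at B3LYP-D3(BJ)/def2-SVP in the gas phase. It also has a reaction energy of 7.5 kcal/mol in electronic energy between the minima at the two ends of the path at ωB97M-V/def2-TZVP//B3LYP-D3(BJ)/def2-SVP in the gas phase.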